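Student: When this ring opens, where along the path does the transition state lie, and how high is it?

Start with what the drawing shows. The reactant `C[CH:1]1[N:6]=[CH:7][NH:4][O:9]1` is a ring of five atoms. C1 carries a methyl group and a hydrogen, and it is bonded within the ring to N6 on one side and to O9 on the other. N6 is drawn with a double bond to C7, C7 is bonded to N4, and N4 carries a hydrogen and is bonded to O9. In the product `C[CH:1]=[N+:6]=[CH:7][NH:4][O-:9]` the chain is open, with a formal positive charge on N6 and a formal negative charge on O9. C1-O9 breaks, and no bond is marked as forming. C1-N6 rises to a double bond.

What would one expect from the structures alone? The forecaster reasoned that the electrons of the breaking bond would go to O9. It thought that the methyl group and the lone pair of N6 would support C1 as the oxygen leaves. The forecaster argued that separated charges with no surrounding medium should be costly, so that the open form should lie above the ring. The transition state was therefore expected to come late, with the breaking bond already long. The forecaster also reasoned that the shift of electrons from N6 would accompany the stretching continuously, so that the path should run in one stage with one barrier. For the height, the forecaster judged that the substituents would help and that the charge separation would still have to be paid for.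

Now walk the path. Two conventions come in here: unless something else is named, an energy here is an electronic energy at B3LYP-D3(BJ)/def2-SVP in the gas phase, and a barrier is counted from the minimum at the reactant end of the path, and by bond order is meant the Wiberg bond order in the IAO basis, by charge the IAO charge.

Look at the distance between C1 and O9 at the reactant end of the stretch. In the calculation, 1% into the stretch of the path in which the bonds change, the electronic energy at B3LYP-D3(BJ)/def2-SVP in the gas phase stands at 3.7 kcal/mol above the minimum at the reactant end of the path; C1-O9 is 1.53 Å long (bond order 0.86).

The next thing to watch is the same bond at the top of the profile. There, 63% into that stretch the energy stands at 22.6 kcal/mol; C1-O9 is 2.12 Å long (bond order 0.37). That point is the saddle: the transition state lies at 63% of the stretch of the path in which the bonds change. On its position, the blind forecast that the transition state would be late holds: judged by how far the bond changes have come, the transition state is late.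

What about the course of the path as a whole? The forecast that the path would run in one stage holds: the path runs in one stage.

That leaves your question about the height. The path's own top corresponds to a 22.6 kcal/mol barrier in electronic energy above the minimum at the reactant end of the path at B3LYP-D3(BJ)/def2-SVP in the gas phase. On the same geometries, the second method yields a 29.0 kcal/mol barrier in electronic energy above the minimum at the reactant end of the path at ωB97M-V/def2-TZVP//B3LYP-D3(BJ)/def2-SVP in the gas phase. As for the number put forward beforehand, the blind forecast of 32.0 kcal/mol for the barrier in electronic energy above the minimum at the reactant end of the path at B3LYP-D3(BJ)/def2-SVP in the gas phase lies 9.4 kcal/mol over the calculated value.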